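Drawn with labels, the step is `CC(C)[C:6](=O)[O:9]/[C:2](C)=[CH:8]\[C:3](C)=[N:4]\C>>CC(C)[C:6](=O)[N:4](C)/[C:3](C)=[CH:8]\[C:2](C)=[O:9]`.

Which groups sit on and next to the reacting atoms? C6 is the carbonyl carbon of an acyl group that carries an isopropyl group, and on the reactant side it is bound to O9. O9 stands on C2, a carbon with a methyl group. N4 is an imine nitrogen with a methyl group, and C3, its partner in the carbon-nitrogen double bond, carries a methyl group as well.

The step drawn here, read from left to right, is a 1,5-shift of an acyl group from oxygen to nitrogen.

What is each molecule? The reactant `C/[N:4]=[C:3](C)/[CH:8]=[C:2](/C)[O:9][C:6](=O)C(C)C` is an enol ester whose carbon-carbon double bond is joined to an imine carbon. The product `C[C:2](=[O:9])/[CH:8]=[C:3](/C)[N:4](C)[C:6](=O)C(C)C` is an amide at N4, and at its other end it holds a ketone, with O9 as the ketone oxygen on C2.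

Which bonds are new, and which are gone? On the product side N4-C6 is a new bond, and O9-C6 is lost. The chain from O9 to N4, five atoms counted with both ends, is redrawn in the same step. C3-C8 rises to a double bond and C2-O9 rises to a double bond. N4-C3 drops to a single bond and C8-C2 drops to a single bond.

The class is one in which one molecule becomes another; the level is B3LYP-D3(BJ)/def2-SVP in the gas phase, for geometries and harmonic frequencies too; both reaction energies are taken between the reactant and the product, each at its lowest located minimum, the reactant side's energy being taken off the product side's; 298.15 K, every species an ideal gas at 1 atm. A correction of +1.4 kcal/mol leads from this step's reaction energy of -11.3 kcal/mol in electronic energy to -9.9 kcal/mol in free energy. By itself the entropy term is +0.8 kcal/mol: no molecule is gained or lost, so little free motion is traded for vibration or back; beside the entropy term stands +0.6 kcal/mol of zero-point energy and thermal enthalpy. Over 14,077 computed steps of every class in which one molecule becomes another (up to 26 non-hydrogen atoms), the middle one of the corrections is 0.0 kcal/mol; four in five stay between -1.7 kcal/mol and +2.8 kcal/mol; so a step of no known class is estimated by its electronic reaction energy unchanged, with 2.8 kcal/mol as the margin. Narrowed to this class (156 counted steps) the median correction is +1.4 kcal/mol and four in five fall between +0.5 kcal/mol and +2.4 kcal/mol; this step lies inside that range. The class's rule gives a further step's reaction energy in free energy as its electronic reaction energy plus 1.4 kcal/mol, give or take 1.0 kcal/mol, as far as that range reaches from the median; what the margin covers is the correction's spread, not the error of a reaction energy. This step by the coarser rule: -11.3 kcal/mol unchanged, against -9.9 kcal/mol from the calculation, a gap of 1.4 kcal/mol, inside that rule's margin of 2.8 kcal/mol. With the class's median, -11.3 kcal/mol plus 1.4 kcal/mol, the estimate for this step, -9.9 kcal/mol, meets the computed value to the tenth; on this step the class's rule is the closer of the two.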